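The bonds to name can be read from the labels of this reaction: `C/[N:8]=[C:6](\c1ccoc1)[O:4][c:2]1ccccc1>>C[N:8]([C:6](c1ccoc1)=[O:4])[c:2]1ccccc1`. C2-N8 forms and C2-O4 breaks. O4-C6 rises to a double bond, and C6-N8 drops to a single bond.

The step drawn here, read from left to right, is a Chapman rearrangement.

What is the molecule on the left? It is an aryl imidate. C6 is its central carbon, double-bonded to N8 and single-bonded to O4, and it also carries a furan ring. What sits on N8? A methyl group, so N8 has two neighbours as drawn: the methyl carbon and C6. What sits on O4? The phenyl ring, attached through its ring carbon C2. O4 therefore links C6 to the six-membered ring, and C2 is the one atom of that ring among the reacting atoms.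

Which other group stands next to the reacting atoms? The furan ring is five-membered and holds one oxygen. It is joined to C6 through a ring carbon that has no bond to that ring oxygen. The methyl group stays on N8, the furan ring stays on C6, and the phenyl ring keeps all its ring bonds. What travels is the phenyl group, which leaves O4 and arrives on N8, with C2 as its point of attachment at both ends.

And the molecule on the right? It is a tertiary amide. C6 now bears O4 as a carbonyl oxygen, along with N8 and the furan ring. N8 carries three carbons: the methyl carbon, C6 and C2. O4 has C6 as its only neighbour. You can check the count at each reacting atom. C6 has three neighbours on both sides, N8 goes from two to three, O4 goes from two to one, and C2 exchanges O4 for N8 and keeps three.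

How far a bond has come means the share that it has made of its change in Wiberg bond order between the path's two ends; energies are electronic, at B3LYP-D3(BJ)/def2-SVP, in the gas phase, counted from the minimum at the reactant end of the path. The step has a barrier of 39.7 kcal/mol and a reaction energy of -16.9 kcal/mol. The saddle point has C2-N8 at 1.83 Å (bond order 0.51) and C2-O4 at 1.70 Å (bond order 0.57). At the saddle point the two forming and breaking bonds have come 46% of their way on the mean; its class, 111 steps computed alike, has a median of 46%, with eight of ten from 45% to 47%: this step lies at that median. Of these steps the half with a reaction energy of -18.7 kcal/mol or under has its saddle points at a median of 46%, the other half at 46%: within a point of each other: in this class the two halves do not part; this step is of the less downhill half. Three classes, computed alike and ordered by their median reaction energies, each with that median and, behind it, the median of how far the bonds have come at its saddle points: a ring closure of an N-acyl nitrile imine to a 1,3,4-oxadiazole, 44 steps: -31.9 kcal/mol, 16%; this step's class, 111 steps: -18.7 kcal/mol, 46%; a [2,3]-sigmatropic rearrangement of a propargylic sulfenate to an allenyl sulfoxide, 34 steps: +4.2 kcal/mol, 50%. A next step of this step's class has one point to allow for around the class's median: eight of ten or more of its steps keep within that. At the more reliable ωB97M-V/def2-TZVP the median reaction energy for the ring closure of an N-acyl nitrile imine to a 1,3,4-oxadiazole would be about -41 kcal/mol in place of -31.9 kcal/mol. At ωB97M-V/def2-TZVP the median reaction energy for the [2,3]-sigmatropic rearrangement of a propargylic sulfenate to an allenyl sulfoxide would be about -4 kcal/mol in place of +4.2 kcal/mol, so over half of the steps counted for it are downhill, not uphill.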